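Let us start with what the forecaster could see, and what not. It had the drawn structures, the list of bonds that change, the level and the medium. It had no energy, no length and no bond order from the calculation. On the board we write the reaction as `CC(=O)[CH:5]=[N+:7]=[N-:9].CO/[CH:3]=[CH:2]/C>>CO[C@@H:3]1[C@H:5](C(C)=O)[N:7]=[N:9][C@H:2]1C`. To fix the names, partner A is `CC(=O)[CH:5]=[N+:7]=[N-:9]`, which bears C5, N7 and N9, and partner B is `C/[CH:2]=[CH:3]/OC`, which bears C2 and C3. Reading the drawing, C5-C3 forms and N9-C2 forms, so the three atoms of partner A and the two of partner B close a ring. The product `CO[C@H]1[C@H](C)N=N[C@H]1C(C)=O` is a five-membered ring that holds two nitrogen atoms, with a methoxy group, a methyl group and an acetyl group on its three carbon atoms.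

Now the forecast. The forecaster reasoned that the methoxy group on C3 pushes electron density onto C2. It reasoned that the acetyl group on C5 pulls density off that carbon and leaves N9 as the electrophilic end. The contact between N9 and C2 should then be the tighter one at the saddle point, and the forecaster expected C5-C3 to be still quite long there. For the climb, the forecaster judged the two partners to be a reasonably well-matched pair. It expected conjugation with the carbonyl group to steady partner A, and it expected the methyl group on C2 to add some cost. From the long second contact the forecaster concluded that the transition state would lie early.

We turn to the calculation, and we begin with geometry. The reacting atoms form a ring of five atoms at the saddle point, with the acetyl carbonyl group s-trans to the reacting C5-N7 double bond, and the vibration along the path has a single imaginary frequency of 485i cm-1. The carbon-carbon contact comes out as C5-C3 at 2.27 Å at the transition state. The forecast of 2.45 Å for C5-C3 is 0.18 Å longer than the calculated value. For the nitrogen-carbon contact the optimised structure has N9-C2 at 2.11 Å. On this second distance, the forecast of 2.15 Å for N9-C2 is 0.04 Å longer than the calculated value and counts as a hit.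

How far have the bonds come? A word on definitions before we answer: the bond orders are of Wiberg's kind, in the IAO basis and the charges are IAO charges, at B3LYP-D3(BJ)/def2-SVP. With that settled, C5-C3 stands at 35% of its change in bond order at the transition state, and N9-C2 stands at 39% of its change in bond order. The calculation adds that on average the two forming bonds stand at 37% of their change in bond order. As to where the saddle point lies on the path, the blind forecast that the transition state would be early holds: the transition state is early.

Where does the cost sit? For the energies we need a convention: barriers are counted from the complex of the two partners; unless something else is named they are given in electronic energy, in the gas phase, at ωB97M-V/def2-TZVP//B3LYP-D3(BJ)/def2-SVP. Splitting the climb from the separated molecules into its parts, the 27.8 kcal/mol of electronic energy to distort partner A, the 12.8 kcal/mol of electronic energy to distort partner B and the electronic interaction energy of -23.2 kcal/mol between them add up to the barrier of 17.4 kcal/mol in electronic energy above the separated molecules at B3LYP-D3(BJ)/def2-SVP in the gas phase. Between the two partners, the electronic distortion energy of partner A at B3LYP-D3(BJ)/def2-SVP in the gas phase, 27.8 kcal/mol, is larger than that of partner B, 12.8 kcal/mol.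

What remains is the height of the barrier itself, counted from the complex. We find a barrier of 26.7 kcal/mol in electronic energy above the complex of the two partners at ωB97M-V/def2-TZVP//B3LYP-D3(BJ)/def2-SVP in the gas phase. The blind forecast of 17.0 kcal/mol for the barrier in electronic energy above the complex of the two partners at ωB97M-V/def2-TZVP//B3LYP-D3(BJ)/def2-SVP in the gas phase lies 9.7 kcal/mol under the calculated value.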